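The groups that sit on and next to the reacting atoms can be read straight off the drawing: `COC(=O)c1ccc([C:8]2=[CH:5][C:9](=[O:1])[C:10](=[O:3])[N:7]2C)cc1>>COC(=O)c1ccc(/[C:8]([CH:5]=[C:9]=[O:1])=[N:7]\C)cc1.[C-:10]#[O+:3]`. The step drawn here, read from left to right, is a loss of carbon monoxide from a pyrrole-2,3-dione to an imidoylketene.

The reactant is a five-membered ring made of N7, C10, C9, C5 and C8. N7 is the ring nitrogen and carries a methyl group. C8 carries a benzene ring, and that benzene ring has a methyl ester group in the para position. C5 carries a hydrogen. C5-C8 is the one carbon-carbon double bond of the ring as drawn. C9 and C10 stand side by side, and each is a carbonyl carbon: O1 sits on C9 and O3 sits on C10. C10 is bonded to N7, so it is an amide carbonyl carbon. C9 lies between C5 and C10, so it is a ketone carbon. The benzene ring and the ester group take part in none of the bonds that change.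

Two bonds break, and both are at C10: N7-C10 and C10-C9. The ring opens, and C10 leaves with O3 as a separate molecule. C10-O3 rises to a triple bond, and this carbon monoxide is drawn with a negative charge on C10 and a positive charge on O3. In the open-chain product, N7-C8 rises to a double bond. N7 is now an imine nitrogen that still bears its methyl group, and C8 keeps its benzene ring. C5-C8 drops to a single bond and C9-C5 rises to a double bond. C9, now bonded to C5 and O1 alone, is the middle carbon of a ketene, and C5 keeps its hydrogen.

Both barriers are electronic energies in the gas phase, counted from the reactant at its lowest located minimum, on geometries from B3LYP-D3(BJ)/def2-SVP. From B3LYP/def2-SVP to B3LYP-D3(BJ)/def2-SVP this step's barrier goes from 45.4 kcal/mol to 45.2 kcal/mol: by -0.2 kcal/mol. That move has a median of -0.6 kcal/mol in its class (125 steps computed alike) and runs from -1.1 kcal/mol to -0.2 kcal/mol in eight of ten: this step lies at the upper edge of that span. In eight of ten or more of these steps the class's median, added to the barrier at B3LYP/def2-SVP, gave the barrier at B3LYP-D3(BJ)/def2-SVP to within 0.5 kcal/mol: on a next step of the class computed alike allow for that much. For this step the sum is 44.8 kcal/mol and the barrier at B3LYP-D3(BJ)/def2-SVP 45.2 kcal/mol: 0.4 kcal/mol apart, within the allowance; taken as it is, the barrier at B3LYP/def2-SVP misses that at B3LYP-D3(BJ)/def2-SVP by 0.2 kcal/mol; this step is one of the 125 steps counted.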